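Exam question: in which two ways can `CC/[CH:2]=[N+:8](/C)[CH2-:1]` add to `c1cncc([C:4]#[CH:3])c1`, how do the two paths compare in barrier and reaction energy, and what sets their transition states apart?

The answer starts from the groups on the reacting atoms. Take the molecule with the ethyl group. C2 carries that ethyl group and one hydrogen, and a double bond joins it to N8. N8 carries a methyl group and the formal positive charge. C1, a methylene end, is bonded to N8 and holds the formal negative charge. The chain C2, N8, C1 has a carbon at each end, and these two ends are the sites that react.

Now the molecule with the pyridine ring. It has no formal charges, and its triple bond runs between C3 and C4. C4 carries the pyridine ring, joined through a ring carbon, and C3 carries one hydrogen. The nitrogen of the pyridine ring stands outside the reacting atoms. Each molecule brings one substituted carbon and one unsubstituted carbon: C2 and C1 in the one, C4 and C3 in the other.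

Two bonds must form, and the ends can be paired in two ways. On the substituted carbon at substituted carbon path, C2-C4 forms and C1-C3 forms: `CC/[CH:2]=[N+:8](/C)[CH2-:1].c1cncc([C:4]#[CH:3])c1>>CC[C@@H:2]1[N:8](C)[CH2:1][CH:3]=[C:4]1c1cccnc1`. Its product is `CC[C@H:2]1[C:4](c2cccnc2)=[CH:3][CH2:1][N:8]1C`. On the substituted carbon at unsubstituted carbon path, C2-C3 forms and C1-C4 forms: `CC/[CH:2]=[N+:8](/C)[CH2-:1].c1cncc([C:4]#[CH:3])c1>>CC[C@@H:2]1[N:8](C)[CH2:1][C:4](c2cccnc2)=[CH:3]1`. Its product is `CC[C@H]1C=C(c2cccnc2)CN1C`.

Both pairings share the rest of the drawing. C2-N8 drops to a single bond, and the triple bond between C3 and C4 ends as a double bond inside the new ring. Each product has a ring of five atoms: C2, N8, C1, C3 and C4. N8 keeps its methyl group, C2 keeps its ethyl group, and the formal charges are gone. The products differ in the place of the pyridine ring. In the one, C4 with its pyridine ring is bonded to C2. In the other, C3 stands between C2 and C4, and C4 is bonded to C1.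

That leaves open questions. How high is the barrier on each path? Can one path be named over the other? How do the reaction energies compare? Where do the two transition states differ?

On both paths the reacting atoms form a ring of five atoms at the transition state. Heights come next, and unless the sentence names something else, read every energy as electronic energy at ωB97M-V/def2-TZVP on geometries from B3LYP-D3(BJ)/def2-SVP in the gas phase and every barrier as measured from the separated molecules. Side by side, the barrier in electronic energy above the separated molecules at ωB97M-V/def2-TZVP//B3LYP-D3(BJ)/def2-SVP in the gas phase on the substituted carbon at substituted carbon path, 0.2 kcal/mol, and that on the substituted carbon at unsubstituted carbon path, 1.1 kcal/mol, are about the same. Stated as a gap, the barrier in electronic energy above the separated molecules at ωB97M-V/def2-TZVP//B3LYP-D3(BJ)/def2-SVP in the gas phase of the substituted carbon at unsubstituted carbon path and that of the substituted carbon at substituted carbon path lie 0.9 kcal/mol apart, which counts as about the same. For the verdict, the substituted carbon at substituted carbon path and the substituted carbon at unsubstituted carbon path lie too close to name a winner. The two products come next: the reaction energy in electronic energy between the separate, relaxed molecules of the two sides at ωB97M-V/def2-TZVP//B3LYP-D3(BJ)/def2-SVP in the gas phase on the substituted carbon at substituted carbon path, -86.8 kcal/mol, and that on the substituted carbon at unsubstituted carbon path, -86.6 kcal/mol, are about the same.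

The transition states themselves remain, and the charges are IAO charges and the bond orders are of Wiberg's kind, in the IAO basis, at B3LYP-D3(BJ)/def2-SVP. Where do they stand on the path? The transition state is early in both paths. The two paths are about the same in the mean share of their change in bond order that the two forming bonds have made and the charge on C1, all at the transition state.

What of the charges on the other three reacting carbons? One path carries -0.11 e on C2 at the transition state of the substituted carbon at substituted carbon path, -0.23 e on C3 and -0.08 e on C4. The other path carries -0.13 e on C2 at the transition state of the substituted carbon at unsubstituted carbon path, -0.24 e on C3 and -0.07 e on C4.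

How synchronous is each transition state? The synchronicity at the transition state of the substituted carbon at unsubstituted carbon path, 0.77, is larger than that at the transition state of the substituted carbon at substituted carbon path, 0.70.

How far do the barriers hang on the level? The barrier in electronic energy above the separated molecules at B3LYP-D3(BJ)/def2-SVP in the gas phase on the substituted carbon at unsubstituted carbon path, -3.1 kcal/mol, is higher than that on the substituted carbon at substituted carbon path, -4.5 kcal/mol.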